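`C/[N+:9]([CH2-:2])=[CH:4]/[C:1](C)=O.CS[C:7]#[CH:10]>>CS[C:7]1=[CH:10][C@@H:4]([C:1](C)=O)[N:9](C)[CH2:2]1`

`C/[N+:9]([CH2-:2])=[CH:4]/[C:1](C)=[O:5].CO[C:7]#[CH:10]>>CO[C:7]1=[CH:10][C@H:4]([C:1](C)=[O:5])[N:9](C)[CH2:2]1`

Taken from left to right as drawn, the one reaction is a 1,3-dipolar cycloaddition of an azomethine ylide to an alkyne and so is the other.

The single change: the methylthio member has a methylthio group on C7 of the alkyne, and the methoxy member has a methoxy group on that same atom. Left-hand side, both members: first the ylide, where N9 carries a methyl group and is bonded to the methylene end C2 and, by a double bond, to C4. C4 holds the acetyl group through C1. Formal plus on N9, formal minus on C2. Then the terminal alkyne, with C7 triple-bonded to C10. The right-hand side is one neutral molecule with a five-membered ring. Ring atoms: N9, C2, C7, C10, C4. New there are C4-C10 and C2-C7, two bonds the left-hand side lacks. C10-C7 drops from a triple to a double bond, and the carbon-nitrogen double bond of the ylide is a single bond in the ring. Where the changed group sits: on the left on C7, an atom whose bonds change; on the right on C7 again, now a ring atom holding the new bond to C2 and the double bond to C10.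

Structures are not part of the comparison: reactants and products are the gas-phase ones in both media; neither the kind of energy nor the level changes: each number is an electronic reaction energy at B3LYP-D3(BJ)/def2-SVP; two reaction energies within 1.0 kcal/mol of each other are too close to call; otherwise the more negative one is named as the lower; both reaction energies are defined alike: the difference between the separate, relaxed molecules of the two sides, with the left-hand side subtracted.

In the gas phase the methylthio member shows a reaction energy of -71.3 kcal/mol, the methoxy member one of -78.8 kcal/mol; the two differ by 7.5 kcal/mol, with the methoxy member the lower.

In a conductor-like polarizable continuum model of toluene the reaction energy of the methylthio member is -68.3 kcal/mol and that of the methoxy member -75.6 kcal/mol; the difference comes to 7.3 kcal/mol, and the lower value belongs to the methoxy member.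

The methoxy member's reaction energy less the methylthio member's equals the energy of an exchange on paper, in which the methoxy member's reaction runs forwards and the methylthio member's backwards.

On going from the gas phase to the conductor-like model of toluene the reaction energy of the methylthio member shifts by +3.0 kcal/mol, the one of the methoxy member by +3.2 kcal/mol; that takes the difference from -7.5 kcal/mol to -7.3 kcal/mol: a change of 0.2 kcal/mol.

For this class the count runs over 545 pairs, which draw on 374 reactions: a reaction energy shifts by 2.3 kcal/mol in the median, a difference by 0.4 kcal/mol (sizes only); eight in ten differences change by 0.8 kcal/mol at most; for the 468 pairs that can be ranked in the gas phase, the ranking in the conductor-like model of toluene is the same in 462, reversed in none and too close to call in 6; that count includes this pair.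

If the pair is a new one of this class, carry the difference in the gas phase over unchanged; eight times out of ten the difference in the conductor-like model of toluene lies within 0.8 kcal/mol of that; in 462 of the 468 ranked pairs the lower member stays the same; single reaction energies are shifted at least twice as much, 2.3 kcal/mol against 0.4 kcal/mol in the median; whether the continuum model is right in itself, these counts do not say.

Carried over unchanged, this pair's difference would be off by 0.2 kcal/mol, within the 0.8 kcal/mol allowed; in the gas phase as in the conductor-like model of toluene, the lower reaction energy belongs to the methoxy member.

How often such an estimate holds was counted on some computed cases of the class; for further cases it may hold less often.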